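Look at the two structures with me, the way the forecaster did, with nothing else at hand. The reactant is `[H]/N=[C:8](/C)[NH:3][CH:5]=[CH2:2]` and the product is `[H]/N=[C:8](/C)[CH2:2]/[CH:5]=[N:3]\[H]`. The forecaster pictured one cyclic shuffle of electrons along the chain, with no intermediate. It reasoned that the lone pair on N3 would spread into the neighbouring amidine carbon, and that the link from N3 to C8 should resist stretching for that reason. The forecaster thought this should push the barrier above that of a plain amine rearrangement of the same family. Against that, it reasoned that the terminal vinyl carbon should attack C8 reasonably well, and that the methyl group on C8 would steady a developing positive character there. For the saddle point the forecaster expected both partial bonds to be long. It expected the new carbon-carbon contact to be the longer of the two, because it thought such bonds are longer by nature and that the breaking would run slightly ahead. The forecaster concluded that the transition state would be central.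

Now read the drawings yourself. What has to happen? C8-C2 forms. N3-C8 breaks. N3-C5 rises to a double bond. C5-C2 drops to a single bond. How many atoms take part? C8, N3, C5 and C2, and at the transition state the reacting atoms form a ring of four atoms.

Where do the two partial bonds stand at the saddle point? Take the carbon-carbon contact to begin with. The optimised structure has C8-C2 at 2.31 Å at the transition state, and the path ends with C8-C2 at 1.53 Å at the product end of the path. On that distance, the blind forecast of 2.20 Å for C8-C2 at the transition state was 0.11 Å too short, which counts as a hit. Then the bond to nitrogen. It starts with N3-C8 at 1.40 Å at the reactant end of the path, and the saddle point shows N3-C8 at 2.16 Å at the transition state. The forecast of 1.95 Å for N3-C8 was 0.21 Å too short.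

Is this a true saddle point? It carries a single imaginary frequency of 568i cm-1. Which stretch does that mode hold? In it, N3-C8 makes up 59% of the stretching of the two forming and breaking bonds in the imaginary mode, and C8-C2 makes up 41% of the stretching of the two forming and breaking bonds in the imaginary mode.

How far have the bonds come? You need a convention before you can ask: charges are IAO charges and bond orders are Wiberg bond orders in the IAO basis, at B3LYP-D3(BJ)/def2-SVP. In the calculation you find a C8-C2 bond order of 0.23 at the transition state and an N3-C8 bond order of 0.24. The two bonds that only change their order show an N3-C5 bond order of 1.29 and a C5-C2 bond order of 1.32. Counted as progress, N3-C8 stands at 80% of its change in bond order, while C8-C2 stands at 21% of its change in bond order. As for the sequence, along the path C8-C2 lags behind N3-C8, and the path has a single stage. On average the two forming and breaking bonds stand at 50% of their change in bond order at the transition state. For the place of the saddle point on the path, the blind forecast that the transition state would be central holds: this is a central transition state.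

What about the charges? Follow N3: the computed values are a charge of -0.30 e on N3 at the reactant end of the path and a charge of -0.53 e on N3 at the transition state. C8 has a charge of 0.26 e on C8 at the reactant end of the path and a charge of 0.32 e on C8 at the transition state.

That leaves the energies, and they too need a convention: the level is ωB97M-V/def2-TZVP//B3LYP-D3(BJ)/def2-SVP in the gas phase and the energies are given in electronic energy, unless something else is named; a barrier is counted from the minimum at the reactant end of the path. Between the ends of the path the calculation finds a reaction energy of 4.7 kcal/mol in electronic energy between the minima at the two ends of the path at ωB97M-V/def2-TZVP//B3LYP-D3(BJ)/def2-SVP in the gas phase. And how high is the climb? Two other functionals come before the one we use: you get a barrier of 85.0 kcal/mol in electronic energy above the minimum at the reactant end of the path at B3LYP-D3(BJ)/def2-SVP in the gas phase. Next to it stands a barrier of 85.2 kcal/mol in electronic energy above the minimum at the reactant end of the path at M06-2X/def2-TZVP//B3LYP-D3(BJ)/def2-SVP in the gas phase. The value that counts for us is a barrier of 85.8 kcal/mol in electronic energy above the minimum at the reactant end of the path at ωB97M-V/def2-TZVP//B3LYP-D3(BJ)/def2-SVP in the gas phase. Against this number, the blind forecast of 32.0 kcal/mol for the barrier in electronic energy above the minimum at the reactant end of the path at ωB97M-V/def2-TZVP//B3LYP-D3(BJ)/def2-SVP in the gas phase was 53.8 kcal/mol too low.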